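`Fc1ccc([C:9]#[CH:6])cc1.C[BH:4]C>>C[B:4](C)/[CH:6]=[CH:9]/c1ccc(F)cc1`

`FC(F)(F)[C:9]#[CH:6].C[BH:4]C>>C[B:4](C)/[CH:6]=[CH:9]/C(F)(F)F`

The two reactions shown share their class: either one, taken from left to right as drawn, is a hydroboration of an alkyne by a free monomeric borane, boron and hydrogen adding to one side over four centres.

Both the 4-fluorophenyl member and the trifluoromethyl member have the same borane on the left-hand side, in which B4 carries two methyl groups and H4. Beside it stands a terminal alkyne, with a triple bond between C6, the end that bears a hydrogen, and C9. The right-hand side of each reaction holds a single molecule. In both members, C6-B4 is a new bond and C9-H4 is a new bond, while B4-H4 is lost. C6-C9 is drawn as a triple bond on the left-hand side and as a double bond on the right-hand side, where B4 and H4 are drawn on one side of it. The one group that is changed is the group on C9. In the 4-fluorophenyl member it is a six-membered aromatic ring with fluorine on the ring carbon opposite the point of attachment. In the trifluoromethyl member it is a carbon bearing three fluorine atoms. On both sides of each reaction, the group sits directly on C9, an atom whose bonds change, and next to C6, another such atom. The fluorine atoms are further off.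

The four numbers rest on the structures optimised in the gas phase; lower means further towards the negative; at 1.0 kcal/mol or less apart, two reaction energies are too close to call; neither the kind of energy nor the level changes: each number is an electronic reaction energy at B3LYP-D3(BJ)/def2-SVP; one definition serves both members: right-hand side less left-hand side, taken between the separate, relaxed molecules of the two sides.

The reaction energies in the gas phase are -55.8 kcal/mol (the 4-fluorophenyl member) and -61.6 kcal/mol (the trifluoromethyl member): the trifluoromethyl member is lower in reaction energy by 5.8 kcal/mol.

The 4-fluorophenyl member's reaction energy in a conductor-like polarizable continuum model of toluene amounts to -54.9 kcal/mol, the trifluoromethyl member's to -61.0 kcal/mol, so that the trifluoromethyl member lies 6.1 kcal/mol lower.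

Subtracting the 4-fluorophenyl member's reaction energy from the trifluoromethyl member's gives the energy of a formal exchange: the trifluoromethyl member's reaction forwards, the 4-fluorophenyl member's backwards.

The step from the gas phase to the conductor-like model of toluene changes the reaction energy of the 4-fluorophenyl member by +0.9 kcal/mol and that of the trifluoromethyl member by +0.6 kcal/mol; the difference was -5.8 kcal/mol and becomes -6.1 kcal/mol: a change of 0.3 kcal/mol.

For 90 counted pairs from 68 reactions of the class, the median sizes are 1.1 kcal/mol for the shift of a reaction energy and 0.2 kcal/mol for the change of a difference; in eight pairs out of ten the change stays at 0.3 kcal/mol or less; for the 57 pairs that can be ranked in the gas phase, the ranking in the conductor-like model of toluene is the same in 56, reversed in none and too close to call in 1; this pair is one of the pairs counted for the class.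

For a pair of the class that was not counted, no correction is applied: the difference in the gas phase is taken over in the conductor-like model of toluene, and eight times out of ten that misses by 0.3 kcal/mol or less; the ranking is kept in 56 of 57 ranked pairs; for a single reaction energy the median shift is 1.1 kcal/mol: at least twice a difference's 0.2 kcal/mol; whether the continuum model is right in itself, these counts do not say.

Carried over unchanged, this pair's difference would be off by 0.3 kcal/mol, within the 0.3 kcal/mol allowed; in the gas phase as in the conductor-like model of toluene, the lower reaction energy belongs to the trifluoromethyl member.

How often such an estimate holds was counted on some computed cases of the class; for further cases it may hold less often.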